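`[C@H]12C([C@H](C1)C[C@@H](NCc1scc(c1)[C:6](C)=[CH2:3])[C@@H]2C)(C)C.C[N:5](C)[CH2:8]`

Read the structures before any energy. In the substrate, the alkene carbon C6 bears a methyl group and a thiophene ring, while C3, its partner in the double bond, is a methylene end with no substituent. The thiophene ring also carries a methylene group linked to a secondary amine, which leads to a bicyclic frame; no atom of that side chain bears a label. In the dimethylaminomethyl radical, the unpaired electron is on C8, and C8 is bonded to N5, which bears two methyl groups. The reaction as drawn is `[C@H]12C([C@H](C1)C[C@@H](NCc1scc(c1)[C:6](C)=[CH2:3])[C@@H]2C)(C)C.C[N:5](C)[CH2:8]>>[CH2:8]([CH2:3][C:6](C)c1cc(sc1)CN[C@@H]1C[C@@H]2C(C)([C@H]([C@H]1C)C2)C)[N:5](C)C`. One bond forms, C3-C8. C3-C6 drops to a single bond, and in the product C6 bears the unpaired electron. What happens here is an addition of a carbon radical at the methylene carbon of a vinyl arene.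

How high is the barrier of this step? Which kind of energy belongs to that height, and what stands at its zero? Any number needs its convention stated. The scale is gas-phase electronic energy, from the isolated molecules, unless noted. Energies and geometries come from a neural network potential, OrbMol v2.

The computation gives a barrier of 2.4 kcal/mol in electronic energy above the separated molecules. What has to be known next is what becomes of that figure once the vibrations count. The treatment of low modes after Grimme gives each vibration an entropy between that of a harmonic oscillator and that of a free rotor, closer to the rotor the softer the vibration, while zero-point energy and enthalpy stay harmonic. The same saddle point then carries a barrier of 16.8 kcal/mol in free energy (low modes after Grimme, at 298 K and 1 atm) above the isolated molecules. Put as a shift, on the scale of free energy, the barrier counted from the isolated molecules is 14.4 kcal/mol higher than in electronic energy. The barrier comes from one initial conformer.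

A sceptic must also ask what stands at the zero. Two molecules offer two candidates: the molecules apart, and the pair held together. The second candidate gives a barrier of 9.4 kcal/mol in electronic energy above the partners' complex. From the complex of both partners the electronic barrier is 7.0 kcal/mol higher than from the separated molecules. The free-energy counterpart is a barrier of 10.5 kcal/mol in free energy above the complex of both partners.

And where does the step go? It shows a -19.5 kcal/mol reaction energy in electronic energy from the first minimum to the last (from the complex, not from the separated molecules). The potential approximates ωB97M-V/def2-TZVPD. A shift fitted to DFT on related steps raised the energy of the separated reactants by four tenths of a kcal/mol.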